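Which bonds have to be made and broken in `Clc1ccc([N:5]=[N+:3]=[N-:8])cc1.C[C:2]1=[CH:6]C1>>C[C@:2]12C[C@H:6]1[N:5](c1ccc(Cl)cc1)[N:3]=[N:8]2`?

As drawn, from left to right, this step is a 1,3-dipolar cycloaddition of an azide to an alkene.

Two bonds form: N5-C6 and N8-C2. No bond breaks outright. C6-C2 drops to a single bond, and N5-N3 drops to a single bond. N8-N3 is drawn as a double bond on both sides of the arrow.

What are the two molecules? The azide `[N-:8]=[N+:3]=[N:5]c1ccc(Cl)cc1` is a benzene ring with chlorine on one carbon and the chain of three nitrogens on the carbon opposite. N5 is the nitrogen joined to the ring, N3 is the central nitrogen with a formal plus charge, and N8 is the terminal nitrogen with a formal minus charge. The partner `C[C:2]1=[CH:6]C1` is a methyl-substituted cyclopropene, a ring of three carbons with a double bond between C2 and C6. The third ring carbon is an unlabelled methylene.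

What sits at the reacting atoms? C2 carries the methyl group and is joined to the methylene carbon. C6 carries one hydrogen and is joined to the same methylene carbon. N5 carries the chlorophenyl group, while N3 and N8 carry no substituent.

What is new in the product? The structure `C[C@:2]12C[C@H:6]1[N:5](c1ccc(Cl)cc1)[N:3]=[N:8]2` contains a new ring of five atoms, made up of N5, N3, N8, C2 and C6, and this ring shares C2-C6 with the ring of three carbons. C2 now bears N8 as well as its methyl group, and C6 bears N5 as well as its hydrogen. N5 has single bonds to N3, C6 and the chlorophenyl group. The drawn product has no formal charges.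

Gas phase, electronic energies, barriers from the separated molecules; the geometries come from B3LYP-D3(BJ)/def2-SVP.

This step's barrier reads 10.1 kcal/mol at B3LYP-D3(BJ)/def2-SVP and 13.2 kcal/mol at B3LYP-D3(BJ)/def2-TZVP, a move by +3.1 kcal/mol. The 443 steps of its class computed alike show +4.2 kcal/mol in the median for that change, eight of ten between +3.4 kcal/mol and +5.3 kcal/mol: this step lies under the lower end of that span. A next step of this class computed alike: its barrier at B3LYP-D3(BJ)/def2-SVP plus the class's median, give or take 1.1 kcal/mol, is what to expect at B3LYP-D3(BJ)/def2-TZVP: it held in eight of ten or more of these steps. Held against this step: the sum, 14.3 kcal/mol, lies 1.1 kcal/mol from the barrier at B3LYP-D3(BJ)/def2-TZVP, 13.2 kcal/mol: inside the allowance.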